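You start with the bonds to be made and broken, and you read them by their labels off this drawing: `Br[C:9]#[N+:5][O-:1].CC[CH:3]=[S:2]>>CC[C@H:3]1[O:1][N:5]=[C:9](Br)[S:2]1`. As drawn, from left to right, this step is a 1,3-dipolar cycloaddition of a nitrile oxide to a thiocarbonyl group. What are the two molecules? On the left you have `[O-:1][N+:5]#[C:9]Br`, where C9 is triple-bonded to N5 and carries a bromine atom, with a formal positive charge on N5 and a formal negative charge on O1. Beside it stands `CC[CH:3]=[S:2]`, a thioaldehyde, where C3 is double-bonded to S2 and carries an ethyl group and a hydrogen. Which bonds are new? C9-S2 forms, and O1-C3 forms. Which bonds are given up? None breaks outright: C9-N5 drops to a double bond, and S2-C3 drops to a single bond. What do you find on the right? One molecule, `CC[C@H:3]1[O:1][N:5]=[C:9](Br)[S:2]1`, with a ring of five atoms: C3, O1, N5, C9 and S2. The formal charges on N5 and O1 are gone. C3 is a stereocentre, drawn in one configuration.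

Each reaction energy is the difference between the separate, relaxed molecules of the two sides: what the product side has, less what the reactant side has; throughout this class two molecules become one; the geometries, the harmonic frequencies and the energies all come from one level, B3LYP-D3(BJ)/def2-SVP in the gas phase; 298.15 K, every species an ideal gas at 1 atm. This step's reaction energy: -48.4 kcal/mol in electronic energy, -31.8 kcal/mol in free energy; the correction is +16.6 kcal/mol. +14.9 kcal/mol is the entropy term by itself: two freely moving molecules have become one, which trades translation and rotation for vibration; beside the entropy term stands +1.7 kcal/mol of zero-point energy and thermal enthalpy. Across all classes, over 22,021 computed steps in which two molecules become one (none larger than 28 non-hydrogen atoms), around a median of +18.1 kcal/mol, four in five of the corrections lie from +16.1 kcal/mol to +19.7 kcal/mol; where no class is known, add 18.1 kcal/mol to the electronic reaction energy and keep a margin of 2.0 kcal/mol. The margin is too narrow for some kinds of joining, though, whose correction is only about 15 kcal/mol. Among 71 counted steps of this class the median correction is +16.5 kcal/mol; +15.3 kcal/mol to +18.0 kcal/mol holds four in five; this step's own correction lies inside that range. The finer rule puts the reaction energy in free energy of a further step of the class at its electronic reaction energy plus 16.5 kcal/mol, margin 1.5 kcal/mol, that range's farthest reach from its median; the margins told here describe the correction's spread, not the reaction energy's accuracy. Worked on this step, the rule by the count of molecules gives -30.3 kcal/mol; computed: -31.8 kcal/mol; 1.5 kcal/mol apart, inside the count's margin of 2.0 kcal/mol. By the class's median, -48.4 kcal/mol plus 16.5 kcal/mol, the estimate for this step is -31.9 kcal/mol: a gap of 0.1 kcal/mol to the computed -31.8 kcal/mol, inside the class's margin of 1.5 kcal/mol; of the two the class's rule lands nearer. With the geometries unchanged, a better level, ωB97M-V/def2-TZVP, gives this step an electronic reaction energy of -55.9 kcal/mol.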